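In `CO[C:7](=[O:5])[CH2:9][Si:3](C)(C)C>>CO[C:7]([O:5][Si:3](C)(C)C)=[CH2:9]`, one bond has to be made, Si3-O5, and one has to be broken, Si3-C9. The step drawn here, read from left to right, is a 1,3-shift of a silyl group from carbon to oxygen. The reactant is methyl trimethylsilylacetate, an open-chain methyl ester, neutral, with a formal charge on none of its atoms. Its ester carbon, C7, carries three substituents: O5 through a double bond, a methoxy group through a single bond, and C9. C9 is a methylene carbon with two hydrogens, and its remaining two bonds go to C7 and to Si3. Si3 is the silicon of a trimethylsilyl group: three methyl groups and C9 complete its four bonds. O5 is bonded to C7 alone and carries no substituent of its own. The four reacting atoms form the connected chain O5, C7, C9, Si3, with O5 and Si3 at its two ends and no bond between them in the reactant. Two further bonds change their order: C9-C7 rises to a double bond, and C7-O5 drops to a single bond. The methoxy group on C7 and the three methyl groups on Si3 take part in none of these changes. The product, a ketene silyl acetal, has a new Si3-O5 bond and a new double bond between C9 and C7: C9 is now a terminal methylene carbon, C7 bears the methoxy group and O5, and O5 bears the trimethylsilyl group. Electronic energies in the gas phase, barriers from the reactant at its lowest located minimum; both levels on geometries from B3LYP-D3(BJ)/def2-SVP. 37.4 kcal/mol at M06-2X/def2-TZVP, 37.0 kcal/mol at ωB97M-V/def2-TZVP: this step's barrier moves by -0.4 kcal/mol between the two. The 83 steps of its class computed alike show -0.6 kcal/mol in the median for that change, eight of ten between -0.9 kcal/mol and -0.4 kcal/mol: this step lies at the upper edge of that span. Add the class's median to a barrier at M06-2X/def2-TZVP: in eight of ten or more of these steps the sum lay within 0.3 kcal/mol of the barrier at ωB97M-V/def2-TZVP; on a next step of the class allow for as much. For this step the sum is 36.8 kcal/mol and the barrier at ωB97M-V/def2-TZVP 37.0 kcal/mol: 0.2 kcal/mol apart, within the allowance; with nothing added the two barriers lie 0.4 kcal/mol apart; this step is one of the 83 steps counted.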